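In `C[NH:8][C:4](=[O:3])[C@H:9](N)[CH:6]=O` the carbon C9 carries an amino group and sits between two carbonyl carbons: the amide carbon C4, bonded to O3 and to the methylamino nitrogen N8, and the aldehyde carbon C6. N8 bears a methyl group and one hydrogen. The products are `N[CH:9]=[C:4]=[O:3]` and `C[NH:8][CH:6]=O`. Reading one side against the other, N8-C6 forms, C9-C6 breaks and N8-C4 breaks. The formyl group thus passes from C9 to N8, and the fragment that keeps C9, C4 and O3 is released with its amino group still on C9. In the drawn structures C9-C4 rises to a double bond. At the saddle point the reacting atoms N8, C4, C9 and C6 form a ring of four atoms.

The saddle point and the minima on both sides of it were optimised at B3LYP-D3(BJ)/def2-SVP; every other level enters as a single point on those geometries. Two questions are open for this case. How high is the barrier of this exchange of bonds? By how much does that number move when the level is changed?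

As to conventions, what follows is electronic energy at B3LYP-D3(BJ)/def2-SVP in the gas phase wherever nothing else is named, with each barrier counted from the minimum at the reactant end of the path. For the step as optimised, the calculation gives a barrier of 52.0 kcal/mol in electronic energy above the minimum at the reactant end of the path at B3LYP-D3(BJ)/def2-SVP in the gas phase. With the same functional, the calculation gives a barrier of 53.7 kcal/mol in electronic energy above the minimum at the reactant end of the path at B3LYP/def2-SVP//B3LYP-D3(BJ)/def2-SVP in the gas phase. Regarding the difference between these two, at B3LYP-D3(BJ)/def2-SVP, in electronic energy, the D3(BJ) dispersion term lowers the barrier, counted from the minimum at the reactant end of the path, by 1.6 kcal/mol. The second functional yields a barrier of 52.5 kcal/mol in electronic energy above the minimum at the reactant end of the path at M06-2X/def2-TZVP//B3LYP-D3(BJ)/def2-SVP in the gas phase. The third yields a barrier of 54.0 kcal/mol in electronic energy above the minimum at the reactant end of the path at ωB97M-V/def2-TZVP//B3LYP-D3(BJ)/def2-SVP in the gas phase.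

The reaction energies are taken in the same order of levels. The calculation gives a reaction energy of 21.5 kcal/mol in electronic energy between the minima at the two ends of the path at B3LYP-D3(BJ)/def2-SVP in the gas phase. Next comes a reaction energy of 19.9 kcal/mol in electronic energy between the minima at the two ends of the path at B3LYP/def2-SVP//B3LYP-D3(BJ)/def2-SVP in the gas phase. It is followed by a reaction energy of 23.1 kcal/mol in electronic energy between the minima at the two ends of the path at M06-2X/def2-TZVP//B3LYP-D3(BJ)/def2-SVP in the gas phase. The series closes with a reaction energy of 23.5 kcal/mol in electronic energy between the minima at the two ends of the path at ωB97M-V/def2-TZVP//B3LYP-D3(BJ)/def2-SVP in the gas phase.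

What remains are the shifts of the barrier against the level of the geometry. Going from B3LYP-D3(BJ)/def2-SVP to M06-2X/def2-TZVP//B3LYP-D3(BJ)/def2-SVP, in electronic energy in the gas phase, moves the barrier, counted from the minimum at the reactant end of the path, by 0.5 kcal/mol, which counts as about the same. Going from B3LYP-D3(BJ)/def2-SVP to ωB97M-V/def2-TZVP//B3LYP-D3(BJ)/def2-SVP, in electronic energy in the gas phase, raises the barrier, counted from the minimum at the reactant end of the path, by 2.0 kcal/mol.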